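Look at one starting structure, `O=C1CC=C(Cl)[C@H](c2ccccc2)O1`: a six-membered lactone with a chlorine and a phenyl group on neighbouring ring carbons. Two rival paths leave from it, and the labelled reaction for the first is `O=[C:9]1[CH2:7][CH:3]=[C:2](Cl)[C@H:4](c2ccccc2)[O:5]1>>O=[C:9]=[O:5].Cl/[C:2]([CH:3]=[CH2:7])=[CH:4]\c1ccccc1`.

Walk round the ring with me. C9 is the carbonyl carbon, bonded to the ring oxygen O5 and to the methylene carbon C7. C7 is joined to C3, C3 is double-bonded to C2, and C2 carries the chlorine. C4 carries the phenyl group and closes the ring through O5.

Which bonds must change? Carbon dioxide has to leave, and it takes C9 and O5 with it, so C7-C9 breaks and C4-O5 breaks in the same step. O5-C9 rises to a double bond. In what remains, C7-C3 and C2-C4 each rise to a double bond, and C3-C2 drops to a single bond.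

So what differs between the paths? The bond changes are identical on both. The difference lies in the name of the diene that comes out: one path delivers the Z-alkene, `C=C/C(Cl)=C/c1ccccc1`, and the other the E-alkene, `C=C/C(Cl)=C\c1ccccc1`.

That leaves you three open questions. How far have the two breaking bonds come at each transition state? How high is each barrier? And where do the two transition states part company?

Start with the Z-alkene path, which passes through a saddle point with 1.72 Å for C7-C9 and 2.22 Å for C4-O5 at the Z-alkene transition state. To talk about progress you need one convention: by bond order is meant the Wiberg bond order in the IAO basis, at B3LYP-D3(BJ)/def2-SVP. Which of the two breaking bonds has come further on this path? C4-O5 is further along than C7-C9 at the Z-alkene transition state.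

Now turn to the E-alkene path, whose optimised saddle point has 1.78 Å for C7-C9 and 2.25 Å for C4-O5 at the E-alkene transition state. Put the same question to this structure, and the answer comes back: at the E-alkene transition state, C4-O5 is further along than C7-C9. And where does each saddle point stand along its path? In the calculation, the transition state is central in both paths.

Energies come next, and one convention covers them: energies are given in electronic energy at ωB97M-V/def2-TZVP//B3LYP-D3(BJ)/def2-SVP in the gas phase, unless something else is named, and a barrier is counted from the reactant at its lowest located minimum. What about the two ends of each reaction, the lactone and the separated products? The reaction energy in electronic energy between the separate, relaxed molecules of the two sides at ωB97M-V/def2-TZVP//B3LYP-D3(BJ)/def2-SVP in the gas phase on the Z-alkene path, 0.6 kcal/mol, and that on the E-alkene path, 0.8 kcal/mol, are about the same.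

And how high are the barriers? For the two computed paths, from the Z-alkene path to the E-alkene path the barrier in electronic energy above the reactant at its lowest located minimum at ωB97M-V/def2-TZVP//B3LYP-D3(BJ)/def2-SVP in the gas phase goes up by 4.9 kcal/mol, from 42.6 kcal/mol to 47.5 kcal/mol. You can now place the verdict: the Z-alkene path is favoured over the E-alkene path, of the paths computed.

What sets the two transition states apart? Take the carbon-carbon bond that breaks and compare the two structures: C7-C9 at the E-alkene transition state, 1.78 Å, is longer than that bond at the Z-alkene transition state, 1.72 Å. Next, how evenly do the two breaking bonds share the work? The synchronicity at the E-alkene transition state, 0.66, is larger than that at the Z-alkene transition state, 0.60. And what do the two structures have in common? The two paths are about the same in the C4-O5 distance and the mean share of their change in bond order that the two breaking bonds have made, all at the transition state.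

One final look at the barriers, this time from the method used for the geometries: the barrier in electronic energy above the reactant at its lowest located minimum at B3LYP-D3(BJ)/def2-SVP in the gas phase on the E-alkene path, 39.9 kcal/mol, is higher than that on the Z-alkene path, 35.0 kcal/mol.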